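The case is a small anion, `[O:1]=[C:8]([O-:7])[c:5]1[n:2][o:10][c:9]2cc(Br)ccc12`. Its five-membered ring is fused to a benzene ring that bears a bromine atom, and it holds a nitrogen and an oxygen bonded to each other. The carboxylate group stands on C5, with C8 as its carbon and O1 and O7 as its oxygens; O7 is drawn as the anionic oxygen. Next to C5 lies N2, which is bonded to O10, and O10 is bonded in turn to C9 of the benzene ring. Written with labels on the reacting atoms, the step is `Brc1ccc2[c:5]([C:8](=[O:1])[O-:7])[n:2][o:10][c:9]2c1>>[O:1]=[C:8]=[O:7].Brc1ccc([C:5]#[N:2])[c:9]([O-:10])c1`. The step drawn here, read from left to right, is a Kemp decarboxylation, in which a 1,2-benzisoxazole-3-carboxylate loses carbon dioxide as the N-O bond breaks, drawn as one step.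

In the drawing, two bonds break: C8-C5, which joins the carboxylate group to the ring, and N2-O10, the ring bond between nitrogen and oxygen. C5 and N2 are directly bonded, so the two breaking bonds lie on either side of C5-N2. On the right of the arrow, C8 stands with O1 and O7 in carbon dioxide, `O=C=O`. C5 and N2 make up the cyano group of `[N:2]#[C:5]c1ccc(Br)c[c:9]1[O-:10]`, and O10 is the anionic oxygen on C9. The drawing is silent on the course of the two breaks and on the energy they cost.

For the computed path, bond orders are Wiberg bond orders in the IAO basis and charges are IAO charges. Throughout, unless something else is named, an energy here is an electronic energy at B3LYP-D3(BJ)/ma-def2-SVP (with p functions on hydrogen) in a conductor-like polarizable continuum model of acetonitrile and a barrier is counted from the minimum at the reactant end of the path; the geometries were optimised in that medium too.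

Do C8-C5 and N2-O10 change together or one after the other? Along the path N2-O10 changes before C8-C5. Quantitatively, N2-O10 reaches half of its change at 43% of the stretch of the path in which the bonds change, while C8-C5 reaches half of its change at 59% of that stretch. The path runs in one stage.

Where does the transition state lie? The transition state lies at 55% of the stretch of the path in which the bonds change. The atoms to look at there are C5, C8, N2 and O10. 55% into the stretch of the path in which the bonds change, the electronic energy at B3LYP-D3(BJ)/ma-def2-SVP (with p functions on hydrogen) in a conductor-like polarizable continuum model of acetonitrile stands at 19.4 kcal/mol above the minimum at the reactant end of the path; C8-C5 is 1.80 Å long (bond order 0.51), N2-O10 is 2.10 Å long (0.36). The climb to that point comes to a 19.4 kcal/mol barrier in electronic energy above the minimum at the reactant end of the path at B3LYP-D3(BJ)/ma-def2-SVP (with p functions on hydrogen) in a conductor-like polarizable continuum model of acetonitrile. Beside it stands a 27.0 kcal/mol barrier in electronic energy above the minimum at the reactant end of the path at ωB97M-V/def2-TZVP//B3LYP-D3(BJ)/ma-def2-SVP (with p functions on hydrogen) in a conductor-like polarizable continuum model of acetonitrile.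

How far have the two breaking bonds come at the transition state, taken as a pair? The two breaking bonds have made 55% of their change in bond order at the transition state, on average: by that measure (under 40% early, over 60% late) it is central; where it lies on the way, in per cent of the stretch, is another measure. And which of the two has come further there? N2-O10 is further along than C8-C5 at the transition state.

On the product side of the transition state, the bonds to read are again C8-C5 and N2-O10. 99% into the stretch of the path in which the bonds change, the electronic energy at B3LYP-D3(BJ)/ma-def2-SVP (with p functions on hydrogen) in a conductor-like polarizable continuum model of acetonitrile stands at 3.1 kcal/mol above the minimum at the reactant end of the path; C8-C5 is 2.27 Å long (bond order 0.08), N2-O10 is 2.50 Å long (0.05). At 99% of that stretch the path is not yet at its end: the energy there lies 28.6 kcal/mol above the minimum at the product end of the path. The whole step carries a -25.5 kcal/mol reaction energy in electronic energy between the minima at the two ends of the path at B3LYP-D3(BJ)/ma-def2-SVP (with p functions on hydrogen) in a conductor-like polarizable continuum model of acetonitrile.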